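`CC(C)C[C:6]1=[C:4](C)[CH2:1][N:9]=[N:5][CH2:8]1`

The bonds to break are C8-N5 and C1-N9 in `CC(C)C[C:6]1=[C:4](C)[CH2:1][N:9]=[N:5][CH2:8]1>>CC(C)C[C:6]([C:4](C)=[CH2:1])=[CH2:8].[N:5]#[N:9]`. As drawn, from left to right, this step is a retro-Diels-Alder loss of dinitrogen from a 3,6-dihydropyridazine to a diene. The starting material, `C[C:4]1=[C:6](CC(C)C)[CH2:8][N:5]=[N:9][CH2:1]1`, is a six-membered ring of four carbons and two nitrogens. Going round it, C6 is double-bonded to C4, C4 is joined to C1, C1 to N9, N9 is double-bonded to N5, N5 to C8, and C8 closes the ring on C6. C4 carries a methyl group and C6 an isobutyl group, while C1 and C8 each carry two hydrogens. The product side holds two separate molecules. One is dinitrogen, `[N:5]#[N:9]`, built from N5 and N9, and there N9-N5 rises to a triple bond. The other is the open-chain diene `[CH2:1]=[C:4](C)[C:6](=[CH2:8])CC(C)C`. In it, C8-C6 rises to a double bond, C4-C1 rises to a double bond, and C6-C4 drops to a single bond. C1 and C8 are its two methylene ends, each now free of nitrogen. No pair of atoms that stood apart in the ring gets a new bond: every new double or triple bond stands on a pair already joined. A reaction energy is the difference between the separate, relaxed molecules of the two sides; one set of geometries, optimised at B3LYP-D3(BJ)/def2-SVP, serves both levels; the comparison is of electronic energies in the gas phase. The reaction energy of this step is -35.8 kcal/mol at M06-2X/def2-TZVP, -34.6 kcal/mol at ωB97M-V/def2-TZVP, a shift of +1.2 kcal/mol. In this class, with 345 steps counted, the median shift is +1.1 kcal/mol and eight of ten fall between +0.6 kcal/mol and +1.8 kcal/mol; this step, one of those counted, lies inside that span. Given a further step of the class, its reaction energy at M06-2X/def2-TZVP plus 1.1 kcal/mol stands for the one at ωB97M-V/def2-TZVP, with a margin of 0.7 kcal/mol, as far as that span reaches from the median; the margin tells how well the one level can stand in for the other in this class, not how accurate either is. For this step the rule yields -35.8 kcal/mol plus 1.1 kcal/mol, that is -34.7 kcal/mol; the value computed at ωB97M-V/def2-TZVP is -34.6 kcal/mol; 0.1 kcal/mol apart, inside the margin.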